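The case is this step: `C[S:4]Cc1ccc(F)cc1.C[CH:3](C)[Cl:5]>>C[S@+:4](Cc1ccc(F)cc1)[CH:3](C)C.[Cl-:5]`. The forecaster's first thought was that a soft, polarizable sulfur S4 should attack C3 reasonably well despite its weak basicity. The forecaster reasoned that a neutral attacker would create charge separation on the way to the transition state, and that the surrounding medium would offset it only partly. It also expected the two methyl groups on C3 to obstruct the approach of S4 from the back, and it thought that they would add to the barrier. Chloride was thought to be a moderate leaving group. The forecaster judged that charge creation and this obstruction would be the main entries in the barrier. The forecaster argued that a secondary carbon should lean toward bond breaking, and that chloride would have to become largely anionic to be solvated. It pictured the forming S4-C3 and the breaking C3-Cl5 at one common distance, each stretched well beyond its normal length. It concluded that the transition state should be central.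

The step drawn here, read from left to right, is a bimolecular alkylation of a sulfide by an alkyl halide to a sulfonium salt. In the drawn reactants S4 carries a methyl group and a benzyl group with fluorine para on its ring, while C3 carries two methyl groups and Cl5. In the drawn products S4 has three carbon neighbours and a positive formal charge, and Cl5 stands alone as chloride. Partner A is `C[S:4]Cc1ccc(F)cc1`, which bears S4, and partner B is `C[CH:3](C)[Cl:5]`, which bears C3 and Cl5.

Which pairing of filled and empty orbitals is the nearer one? The calculation places the HOMO of partner A at -6.3 eV at B3LYP-D3(BJ)/ma-def2-SVP (with p functions on hydrogen) and the LUMO of partner B at 0.1 eV at B3LYP-D3(BJ)/ma-def2-SVP (with p functions on hydrogen). The gap from the HOMO of partner A to the LUMO of partner B at B3LYP-D3(BJ)/ma-def2-SVP (with p functions on hydrogen), 6.4 eV, is smaller than the gap from the HOMO of partner B to the LUMO of partner A at B3LYP-D3(BJ)/ma-def2-SVP (with p functions on hydrogen), 7.4 eV.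

The geometry of the saddle point is the next place to look. The new bond stands with S4-C3 at 2.66 Å at the transition state, on its way to S4-C3 at 1.86 Å at the product end of the path. The blind forecast of 2.45 Å for S4-C3 at the transition state is 0.21 Å shorter than the calculated value. The carbon-chlorine bond runs from C3-Cl5 at 1.87 Å at the reactant end of the path to C3-Cl5 at 2.55 Å at the transition state. The forecast of 2.45 Å for C3-Cl5 is 0.10 Å shorter than the calculated value and counts as a hit.

Lengths alone leave open how much bonding remains at those distances. Charges are IAO charges and bond orders are Wiberg bond orders in the IAO basis, at B3LYP-D3(BJ)/ma-def2-SVP (with p functions on hydrogen). The saddle point carries a bond order of 0.28 for S4-C3 at the transition state and a bond order of 0.33 for C3-Cl5. S4-C3 has made 31% of its change in bond order, and C3-Cl5 has made 64% of its change in bond order. The two forming and breaking bonds have made 48% of their change in bond order on average. On where this places the saddle point, the blind forecast that the transition state would be central holds: this is a central transition state. The path runs in one stage, and at the transition state, C3-Cl5 is further along than S4-C3.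

Charge is the next thing to follow along the path. The sulfur end shows a charge of 0.04 e on S4 at the reactant end of the path beside a charge of 0.20 e on S4 at the transition state. The chlorine end shows a charge of -0.22 e on Cl5 at the reactant end of the path beside a charge of -0.74 e on Cl5 at the transition state. Counted by whole molecules, partner A has given up 0.23 e of charge at the transition state, and partner B has taken up 0.23 e of charge at the transition state.

Energies enter at this point. What follows is enthalpy at PBE0-D3(BJ)/def2-TZVP on geometries from B3LYP-D3(BJ)/ma-def2-SVP (with p functions on hydrogen) in a conductor-like polarizable continuum model of acetonitrile wherever nothing else is named, with each barrier counted from the complex of the two partners; the geometries were optimised in that medium too. Bringing the two partners into their saddle-point shapes has its price, and the electronic distortion energy of partner A at B3LYP-D3(BJ)/ma-def2-SVP (with p functions on hydrogen) in a conductor-like polarizable continuum model of acetonitrile, 0.1 kcal/mol, is smaller than that of partner B, 23.1 kcal/mol. Against this price stands an electronic interaction energy of -9.5 kcal/mol between the two distorted partners at the transition state at B3LYP-D3(BJ)/ma-def2-SVP (with p functions on hydrogen) in a conductor-like polarizable continuum model of acetonitrile. The 0.1 kcal/mol of electronic energy to distort partner A, the 23.1 kcal/mol of electronic energy to distort partner B and the electronic interaction energy of -9.5 kcal/mol between them add up to the barrier of 13.7 kcal/mol in electronic energy above the separated molecules at B3LYP-D3(BJ)/ma-def2-SVP (with p functions on hydrogen) in a conductor-like polarizable continuum model of acetonitrile. For the two ends of the path, the calculation has a -4.6 kcal/mol reaction energy in enthalpy between the minima at the two ends of the path at PBE0-D3(BJ)/def2-TZVP//B3LYP-D3(BJ)/ma-def2-SVP (with p functions on hydrogen) in a conductor-like polarizable continuum model of acetonitrile. For the height of the step, the calculation gives a 22.9 kcal/mol barrier in enthalpy above the complex of the two partners at PBE0-D3(BJ)/def2-TZVP//B3LYP-D3(BJ)/ma-def2-SVP (with p functions on hydrogen) in a conductor-like polarizable continuum model of acetonitrile. The blind forecast of 29.0 kcal/mol for the barrier in enthalpy above the complex of the two partners at PBE0-D3(BJ)/def2-TZVP//B3LYP-D3(BJ)/ma-def2-SVP (with p functions on hydrogen) in a conductor-like polarizable continuum model of acetonitrile lies 6.1 kcal/mol over the calculated value.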